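`NC(=O)[C@@H]1C[C@@H:5]2[CH:4]=[N:7][C@H:1]1[N:6]=[N:2]2`

C1 carries N6 of the azo bridge and N7 of the imine, and its remaining ring neighbour bears the amide group. C5 carries N2, the other end of the bridge, and is bonded to C4, the carbon end of the imine, and to a methylene group. The six-membered ring holds C1, N7, C4, C5, the methylene carbon and the carbon with the amide group, and the two nitrogen atoms N2 and N6 span C1 and C5. The reaction as drawn is `NC(=O)[C@@H]1C[C@@H:5]2[CH:4]=[N:7][C@H:1]1[N:6]=[N:2]2>>NC(=O)[C@@H]1C[CH:5]=[CH:4][N:7]=[CH:1]1.[N:2]#[N:6]`. The step drawn here, read from left to right, is a retro-Diels-Alder loss of dinitrogen from the bridged adduct of an azine and an alkene or allene. C5-N2 and N6-C1 break, and N2-N6 rises to a triple bond. C5-C4 and C1-N7 each rise to a double bond, while N7-C4 drops to a single bond.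

The forecaster reasoned that a very stable small molecule leaves and that the ring gains conjugation. The step should therefore be strongly downhill, and the transition state should be early. The forecaster mistakenly held that the lone pair on N7 should push into C1 as N6 departs, though that lone pair lies in the plane of the imine, poorly aligned with the breaking bond. In the forecaster's picture, C5 would gain delocalization only once its own bond had broken. The forecaster therefore expected N6-C1 to change before C5-N2. It reasoned that the second bond would follow with no separate intermediate, so the path should run in one stage. The forecaster argued that the supposed lone-pair assistance at C1 and the conjugation gained should lower the barrier of a fragmentation that it judged easy.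

What follows is electronic energy at B3LYP-D3(BJ)/def2-SVP in the gas phase, with each barrier counted from the minimum at the reactant end of the path, wherever nothing else is named. The bond orders are of Wiberg's kind, in the IAO basis. Where does the transition state lie? 27% of the stretch of the path in which the bonds change lies before the transition state. The bonds to look at are C5-N2 and N6-C1, and the point at 26% of the stretch of the path in which the bonds change has an electronic energy at B3LYP-D3(BJ)/def2-SVP in the gas phase of 7.8 kcal/mol above the minimum at the reactant end of the path, with 1.84 Å for C5-N2 (bond order 0.58), 1.79 Å for N6-C1 (0.60). The calculation gives a barrier of 11.5 kcal/mol at ωB97M-V/def2-TZVP//B3LYP-D3(BJ)/def2-SVP in the gas phase, in electronic energy, above the minimum at the reactant end of the path. The path itself has a barrier of 7.8 kcal/mol at B3LYP-D3(BJ)/def2-SVP in the gas phase, in electronic energy, above the minimum at the reactant end of the path. The blind forecast of 20.0 kcal/mol for the barrier in electronic energy above the minimum at the reactant end of the path at B3LYP-D3(BJ)/def2-SVP in the gas phase lies 12.2 kcal/mol over the calculated value.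

Do C5-N2 and N6-C1 change together or one after the other? The blind forecast that N6-C1 would change before C5-N2 along the path does not hold: along the path C5-N2 and N6-C1 change together. C5-N2 has made half of its change by 33% of the stretch of the path in which the bonds change, and N6-C1 has made half of its change by 35% of that stretch. At the transition state, C5-N2 and N6-C1 are about equally far along. For the place of the transition state, the blind forecast that the transition state would be early holds: at the transition state the two breaking bonds stand, on average, at 39% of their change in bond order; under 40% counts as early and over 60% as late, so it is early; the per cent of the stretch measures something else, the place on the way. The blind forecast that the path would run in one stage holds: the path runs in one stage.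

Again C5-N2 and N6-C1 are the bonds to look at, and the point at 98% of the stretch of the path in which the bonds change has an electronic energy at B3LYP-D3(BJ)/def2-SVP in the gas phase of 20.6 kcal/mol below the minimum at the reactant end of the path, with 2.56 Å for C5-N2 (bond order 0.05), 2.46 Å for N6-C1 (0.06). The point at 98% of that stretch is not the path's end: its energy stands 12.2 kcal/mol above the minimum at the product end of the path. The step has a reaction energy of -32.8 kcal/mol at B3LYP-D3(BJ)/def2-SVP in the gas phase, in electronic energy, between the minima at the two ends of the path.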